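`[CH:1]#[N+:4][NH-:7].C[C:8]#[C:2]C#N`

Notes to self on this cycloaddition. Two bonds have to be made: C1-C2 forms and N7-C8 forms. Nothing is broken outright. The whole step is `[CH:1]#[N+:4][NH-:7].C[C:8]#[C:2]C#N>>C[c:8]1[nH:7][n:4][cH:1][c:2]1C#N`.

Reading the structures. The three-atom partner `[CH:1]#[N+:4][NH-:7]` has C1 at one end, carrying a hydrogen, the positively charged N4 in the middle, and N7 at the other end, carrying a hydrogen and the negative charge. The alkyne `C[C:8]#[C:2]C#N` has a methyl group on C8 and a cyano group on C2. So the carbon end of the three-atom partner goes to the alkyne carbon with the cyano group, and the nitrogen end goes to the alkyne carbon with the methyl group. In the product `C[c:8]1[nH:7][n:4][cH:1][c:2]1C#N` the atoms C1, N4, N7, C8 and C2 are joined in a ring, the methyl group still on C8 and the cyano group still on C2. At the saddle point the reacting atoms form a ring of five atoms.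

Before any energy, the convention for these notes: the level is B3LYP-D3(BJ)/def2-SVP in the gas phase and the energies are given in electronic energy, unless something else is named; a barrier is counted from the separated molecules. The other levels are single points on the saddle point and minima found there.

Questions to keep open while reading on. How high is the barrier at the geometry's own level? Which way does it move at each of the other levels, and by how much?

Shifts come ahead of the barriers, taking the two levels of one functional family, then the other two. Going from B3LYP-D3(BJ)/def2-SVP to M06-2X/6-31G(d)//B3LYP-D3(BJ)/def2-SVP, in electronic energy in the gas phase, moves the barrier, counted from the separated molecules, by 0.3 kcal/mol, which counts as about the same. With the other basis set, going from B3LYP-D3(BJ)/def2-SVP to M06-2X/def2-TZVP//B3LYP-D3(BJ)/def2-SVP, in electronic energy in the gas phase, raises the barrier, counted from the separated molecules, by 3.1 kcal/mol. Next in the row, going from B3LYP-D3(BJ)/def2-SVP to ωB97M-V/def2-TZVP//B3LYP-D3(BJ)/def2-SVP, in electronic energy in the gas phase, raises the barrier, counted from the separated molecules, by 1.9 kcal/mol. For the remaining level, going from B3LYP-D3(BJ)/def2-SVP to ωB97X-D/def2-TZVP//B3LYP-D3(BJ)/def2-SVP, in electronic energy in the gas phase, raises the barrier, counted from the separated molecules, by 4.3 kcal/mol.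

Now the barriers themselves, same order of levels: with the saddle point and the minima on both sides kept as optimised at B3LYP-D3(BJ)/def2-SVP, the barrier in electronic energy above the separated molecules in the gas phase comes to 5.6 kcal/mol at B3LYP-D3(BJ)/def2-SVP, 5.9 kcal/mol at M06-2X/6-31G(d), 8.7 kcal/mol at M06-2X/def2-TZVP, 7.5 kcal/mol at ωB97M-V/def2-TZVP and 9.8 kcal/mol at ωB97X-D/def2-TZVP.

Reaction energies get their own paragraph, same order again. For the geometry's own level the calculation gives a reaction energy in electronic energy between the separate, relaxed molecules of the two sides at B3LYP-D3(BJ)/def2-SVP in the gas phase that comes to -108.7 kcal/mol. The next level has a reaction energy in electronic energy between the separate, relaxed molecules of the two sides at M06-2X/6-31G(d)//B3LYP-D3(BJ)/def2-SVP in the gas phase that comes to -116.4 kcal/mol. Then comes a reaction energy in electronic energy between the separate, relaxed molecules of the two sides at M06-2X/def2-TZVP//B3LYP-D3(BJ)/def2-SVP in the gas phase that comes to -109.0 kcal/mol. After that the calculation gives a reaction energy in electronic energy between the separate, relaxed molecules of the two sides at ωB97M-V/def2-TZVP//B3LYP-D3(BJ)/def2-SVP in the gas phase that comes to -113.0 kcal/mol. The row closes with a reaction energy in electronic energy between the separate, relaxed molecules of the two sides at ωB97X-D/def2-TZVP//B3LYP-D3(BJ)/def2-SVP in the gas phase that comes to -111.5 kcal/mol.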